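`C[C:6]#[N+:4][CH2-:1].C[C:2](C)=[CH:5]C1OCCO1`

Both reactions start from the same molecule, `[CH2-:1][N+:4]#[C:6]C`, in which C1 bears the formal negative charge and C6 bears a methyl group. It adds across a carbon-carbon double bond between C2 and C5. In the reaction of the 1,3-dioxolan-2-yl member, `C[C:6]#[N+:4][CH2-:1].C[C:2](C)=[CH:5]C1OCCO1>>C[C:6]1=[N:4][CH2:1][C@H:5](C2OCCO2)[C:2]1(C)C`, C2 carries two methyl groups, while C5 carries one hydrogen and the 1,3-dioxolan-2-yl group. In the ethoxycarbonyl member, `C[C:6]#[N+:4][CH2-:1].CCOC(=O)[CH:5]=[C:2](C)C>>CCOC(=O)[C@@H:5]1[CH2:1][N:4]=[C:6](C)[C:2]1(C)C`, the alkene is `CCOC(=O)[CH:5]=[C:2](C)C`, and the ethoxycarbonyl group takes the same place on C5. The two reactions differ in that group and in nothing else. The group sits directly on an atom that gains a bond. Two bonds form, C1-C5 and C6-C2, the double bond C2-C5 drops to a single bond, and the triple bond N4-C6 drops to a double bond.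

From the structures one would expect the difference to lie in the electronic character of the group on C5. The forecaster reasoned that the reactivity of this electron-rich dipole would depend on how low the alkene's empty orbital lay. The forecaster thought the saturated cyclic acetal would leave the alkene an ordinary olefin and a poor partner for the dipole. The forecaster argued that the conjugated ester group would pull electron density out of the double bond and would lower its empty orbital. The forecaster judged that the two methyl groups on C2 would be common to both members and would cancel. The forecaster concluded that the ethoxycarbonyl member would have the lower barrier, and that a definite gap would separate the two.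

What follows is electronic energy at ωB97M-V/def2-TZVP on geometries from B3LYP-D3(BJ)/def2-SVP in the gas phase, with each barrier counted from the separated molecules, wherever nothing else is named. The blind forecast that the ethoxycarbonyl member would have the lower barrier holds: the barrier in electronic energy above the separated molecules at ωB97M-V/def2-TZVP//B3LYP-D3(BJ)/def2-SVP in the gas phase for the 1,3-dioxolan-2-yl member, 6.6 kcal/mol, is higher than that for the ethoxycarbonyl member, 3.0 kcal/mol. The size of the difference comes next. The barrier in electronic energy above the separated molecules at ωB97M-V/def2-TZVP//B3LYP-D3(BJ)/def2-SVP in the gas phase of the 1,3-dioxolan-2-yl member lies 3.6 kcal/mol above that of the ethoxycarbonyl member. The blind forecast of 4.0 kcal/mol for the gap by which the ethoxycarbonyl member would lie below the other, both barriers taken in electronic energy above the separated molecules at ωB97M-V/def2-TZVP//B3LYP-D3(BJ)/def2-SVP in the gas phase, came out 0.4 kcal/mol too large, which counts as a hit.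

The transition state of the ethoxycarbonyl member has the s-cis shape: the carbonyl oxygen lies on the same side of its bond to C5 as the double bond C2-C5. The group stands on C5. The next bond to ask about is C1-C5. In the optimised structures, C1-C5 at the transition state of the ethoxycarbonyl member, 2.68 Å, is longer than that bond at the transition state of the 1,3-dioxolan-2-yl member, 2.52 Å. Bond orders are Wiberg bond orders in the IAO basis, at B3LYP-D3(BJ)/def2-SVP. On that scale, the share of its change in bond order that C1-C5 has made at the transition state of the 1,3-dioxolan-2-yl member, 22%, is larger than that at the transition state of the ethoxycarbonyl member, 16%.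

The other new bond is C6-C2, which reaches the carbon with the two methyl groups. Among the computed distances, C6-C2 at the transition state of the 1,3-dioxolan-2-yl member, 2.42 Å, is longer than that bond at the transition state of the ethoxycarbonyl member, 2.30 Å. For the same bond, the share of its change in bond order that C6-C2 has made at the transition state of the ethoxycarbonyl member, 28%, and that at the transition state of the 1,3-dioxolan-2-yl member, 23%, are about the same.

Each member can also be read on its own. Within the ethoxycarbonyl member, C1-C5 at the transition state of the ethoxycarbonyl member, 2.68 Å, is longer than C6-C2, 2.30 Å. Within the 1,3-dioxolan-2-yl member, C6-C2 at the transition state of the 1,3-dioxolan-2-yl member, 2.42 Å, is shorter than C1-C5, 2.52 Å, and at the transition state of the 1,3-dioxolan-2-yl member, C6-C2 and C1-C5 are about equally far along. On the position along the path, the transition state is early in both members.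

Both paths end at the ring-closed products, `CC1=NC[C@H](C2OCCO2)C1(C)C` and `CCOC(=O)[C@@H]1CN=C(C)C1(C)C`. In the calculation, the reaction energy in electronic energy between the separate, relaxed molecules of the two sides at ωB97M-V/def2-TZVP//B3LYP-D3(BJ)/def2-SVP in the gas phase for the ethoxycarbonyl member, -75.8 kcal/mol, is higher than that for the 1,3-dioxolan-2-yl member, -79.5 kcal/mol. One further pair of barriers belongs here: the barrier in electronic energy above the separated molecules at B3LYP-D3(BJ)/def2-SVP in the gas phase for the ethoxycarbonyl member, 0.1 kcal/mol, is lower than that for the 1,3-dioxolan-2-yl member, 3.2 kcal/mol.

Does the C6-C2 distance at the transition state go along with the barrier here?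

In this pair the lower barrier in electronic energy above the separated molecules at ωB97M-V/def2-TZVP//B3LYP-D3(BJ)/def2-SVP in the gas phase goes with the shorter C6-C2 distance at the transition state.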